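`CC(C)[C:6]#[N+:7][O-:5].C/[CH:4]=[CH:3]/C>>CC(C)[C:6]1=[N:7][O:5][C@H:3](C)[C@H:4]1C`

`CC(C)[C:6]#[N+:7][O-:5].C/[CH:3]=[CH:4]/CO>>CC(C)[C:6]1=[N:7][O:5][C@H:3](C)[C@H:4]1CO`

As drawn, from left to right, either reaction is a 1,3-dipolar cycloaddition of a nitrile oxide to an alkene.

The methyl member and the hydroxymethyl member differ at one place: the group on C4 of the alkene is methyl in the methyl member and hydroxymethyl in the hydroxymethyl member. That group sits directly on a reacting atom, C4, which gains a bond to C6; the hydroxyl oxygen stands one carbon away from C4. The rest of the drawings is shared. The nitrile oxide carries an isopropyl group on C6, and its chain of C6, N7 and O5 has a triple bond C6-N7, a positive charge on N7 and a negative charge on O5. Each alkene is a four-carbon chain with C3 and C4 as its double-bonded atoms, trans as drawn, and a methyl group on C3. In both reactions two bonds form: C6-C4 and O5-C3. C4-C3 drops to a single bond, and C6-N7 is drawn double in the product. No bond breaks as drawn. Each product is a ring of five atoms, C6, N7, O5, C3 and C4, with the isopropyl group on C6, the methyl group on C3 and the varied group on C4; C3 and C4 are stereocentres as drawn.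

No structure is optimised anew in the solvent model: the geometries are the gas-phase ones; no lower barrier is named where the two lie within 1.0 kcal/mol; the two barriers have one kind of zero: the separated molecules; electronic energy and the level B3LYP-D3(BJ)/def2-SVP hold for every barrier here. In the gas phase, the methyl member has a barrier of 10.0 kcal/mol and the hydroxymethyl member one of 8.1 kcal/mol; the hydroxymethyl member's is the lower by 1.9 kcal/mol. In a conductor-like polarizable continuum model of toluene the calculation gives 10.7 kcal/mol for the methyl member and 9.8 kcal/mol for the hydroxymethyl member; with 0.9 kcal/mol between the two, the barriers are too close to call. The barriers move by +0.7 kcal/mol for the methyl member and by +1.7 kcal/mol for the hydroxymethyl member between the gas phase and the conductor-like model of toluene; taken as the hydroxymethyl member's barrier less the methyl member's, the gap is -1.9 kcal/mol in the gas phase and -0.9 kcal/mol in the conductor-like model of toluene, a move of 1.0 kcal/mol. Over 781 counted pairs, made of 884 reactions of this class, the sizes of the moves have these medians: 0.9 kcal/mol for a barrier, 0.2 kcal/mol for a gap; for eight of ten gaps the move is 0.4 kcal/mol or less; the order that is called in the gas phase, in 445 pairs, stands in the conductor-like model of toluene in 420, is turned round in none and is too close to call in 25; the count holds this pair too. When a further pair of the class is taken up, the gap in the conductor-like model of toluene is estimated as the gap in the gas phase, plus or minus 0.4 kcal/mol in eight cases of ten; against a gap's 0.2 kcal/mol, a barrier's own median move is 0.9 kcal/mol: twice as much or more; these numbers leave aside how near the continuum model comes to the truth. Here the gap moves by 1.0 kcal/mol and so lies beyond the 0.4 kcal/mol that eight of ten keep; the hydroxymethyl member has the lower barrier in the gas phase; in the conductor-like model of toluene the two are too close to call.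

How often such an estimate holds was counted on some computed cases of the class; for further cases it may hold less often.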